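Which bonds change, and between which labelled atoms, in the step `CC(C)[C:9]1=[C:6](Cl)[CH2:2][O:8][C:1](=O)[CH2:7]1>>CC(C)[C:9]([C:6](Cl)=[CH2:2])=[CH2:7].O=[C:1]=[O:8]`?

In the six-membered ring of the reactant `CC(C)[C:9]1=[C:6](Cl)[CH2:2][O:8][C:1](=O)[CH2:7]1`, an isopropyl group sits on C9 and a chlorine atom on C6, the two alkene carbons; C6 is bonded to the methylene carbon C2, which carries the ring oxygen O8, and C9 is bonded to the methylene carbon C7, which carries the carbonyl carbon C1. As drawn, from left to right, this step is a retro-hetero-Diels-Alder loss of carbon dioxide from a 3,6-dihydro-2-pyranone to a diene.

C1 bears its carbonyl oxygen beside O8, an ester group within the ring. Two bonds break, C7-C1 and C2-O8, and each joins a methylene carbon to one of the neighbours C1 and O8. C7-C9 rises to a double bond, C6-C2 rises to a double bond, and C9-C6 drops to a single bond. The diene `[CH2:2]=[C:6](Cl)[C:9](=[CH2:7])C(C)C` has the chlorine atom on C6 and the isopropyl group on C9 as its two inner carbons, with C2 and C7 as its methylene ends. O8-C1 rises to a double bond, and C1 leaves with its two oxygens as carbon dioxide, `O=C=O`.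

Every barrier is taken from the reactant at its lowest located minimum; one level serves throughout, B3LYP-D3(BJ)/def2-SVP, and the energies are electronic; the geometries are those optimised in the gas phase, and a solvent model enters by single-point energies on them. The barrier of this step is 40.0 kcal/mol in the gas phase, 38.8 kcal/mol in a conductor-like polarizable continuum model of toluene, and the shift is -1.2 kcal/mol. Among the steps counted for the class, 493 in all, the barrier shifts by a median of -1.2 kcal/mol, in eight of ten steps by -2.2 kcal/mol to -0.4 kcal/mol; this step belongs to those counted and lies within that span. As for a further step of this class, to get the barrier in the conductor-like model of toluene, take 1.2 kcal/mol off the one in the gas phase, the margin being 1.0 kcal/mol, the farthest that the span runs from its median; what the margin covers is the shift's spread among the counted steps, not a model's error; at 1.0 kcal/mol the margin is over half of the median's 1.2 kcal/mol: the rule says which way the barrier shifts rather than how far. For the step at hand, 40.0 kcal/mol less 1.2 kcal/mol gives 38.8 kcal/mol, the very value computed in the conductor-like model of toluene, to the tenth; the barrier in the gas phase, left as it is, lies 1.2 kcal/mol from the value computed in the conductor-like model of toluene.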